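Begin with what the forecaster could see, and what not: the two structures, the bonds that change, the level and the medium, and none of the calculated numbers. What stands in front of you? Partner A is `C[CH3:5]`, which bears H5 and C5, and partner B is `[NH:7]=[C:8]=[C:6](O)[CH:4]=[O:2]`, which bears O2, C4, C6, N7 and C8. Two bonds form, C5-C8 and O2-H5, and one breaks, C5-H5. In partner B, you can read that C8 stands between C6 and N7, and that C4 carries O2.

What can you reason from that alone? The forecaster pictured a ring through C5, H5, O2, C4, C6 and C8, with H5 passing from C5 to O2 and C5 attaching to C8. The forecaster reasoned that partner A had no pi bond to assist the transfer. The forecaster argued that C5-H5 would have to break in a poorly stabilized arrangement. The forecaster reasoned that this unactivated hydrogen would push the barrier up. The forecaster judged C8 electrophilic and O2 a good site for the incoming hydrogen. Forming two new bonds at the cost of a cumulated double bond should make the step clearly exothermic, and that should pull the transition state earlier. The forecaster concluded that the two pulls would balance in a central transition state. The forecaster expected a long C5-C8 distance and a definite O2-H5 distance at that point, along with a figure for the barrier.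

Now turn to the calculation. The path has a single stage, and its saddle point has a single imaginary frequency of 1386i cm-1. What moves in that mode? Of the stretching of the three forming and breaking bonds in the imaginary mode, O2-H5 makes up 55%. Of the stretching of the three forming and breaking bonds in the imaginary mode, C5-H5 makes up 43%. Of the stretching of the three forming and breaking bonds in the imaginary mode, C5-C8 makes up 2%. Along the path C5-H5 and O2-H5 change together.

Take the forming carbon-carbon bond: the optimised structure has C5-C8 measuring 2.12 Å at the transition state. The forecast of 2.15 Å for C5-C8 is 0.03 Å longer than the calculated value and counts as a hit. The path closes with C5-C8 measuring 1.52 Å at the product end of the path.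

Look next at the hydrogen's new partner, where the saddle point shows O2-H5 measuring 1.36 Å at the transition state. The forecast of 1.25 Å for O2-H5 is 0.11 Å shorter than the calculated value. The path ends with O2-H5 measuring 0.97 Å at the product end of the path. The breaking bond shows C5-H5 measuring 1.10 Å at the reactant end of the path and C5-H5 measuring 1.30 Å at the transition state.

How far have these bonds come? The charges are IAO charges and the bond orders are of Wiberg's kind, in the IAO basis, at B3LYP-D3(BJ)/def2-SVP. The saddle point carries C5-C8 with a bond order of 0.38 at the transition state, O2-H5 with a bond order of 0.32 and C5-H5 with a bond order of 0.48. C5-C8 has made 38% of its change in bond order, and O2-H5 has made 38% of its change in bond order. C5-H5 has made 50% of its change in bond order. On average the three forming and breaking bonds stand at 42% of their change in bond order. The blind forecast that the transition state would be central holds: this is a central transition state.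

And the chain between the reacting ends? There you find C4-O2 with a bond order of 1.46 at the transition state, C6-C4 with a bond order of 1.36 and C6-C8 with a bond order of 1.28. The nitrogen end has C8-N7 with a bond order of 1.99.

How much charge crosses between the partners? Partner A has given up 0.20 e of charge at the transition state, and partner B has taken up 0.20 e of charge at the transition state. The migrating hydrogen shows a charge of 0.14 e on H5 at the reactant end of the path and a charge of 0.26 e on H5 at the transition state. The oxygen receiving it shows a charge of -0.41 e on O2 at the reactant end of the path and a charge of -0.45 e on O2 at the transition state.

Now the frontier orbitals of the two molecules. Partner A brings the HOMO of partner A at -9.3 eV at B3LYP-D3(BJ)/def2-SVP and the LUMO of partner A at 1.7 eV at B3LYP-D3(BJ)/def2-SVP. Partner B brings the HOMO of partner B at -6.7 eV at B3LYP-D3(BJ)/def2-SVP and the LUMO of partner B at -1.5 eV at B3LYP-D3(BJ)/def2-SVP. Which pairing lies closer in energy? The gap from the HOMO of partner B to the LUMO of partner A at B3LYP-D3(BJ)/def2-SVP, 8.4 eV, is larger than the gap from the HOMO of partner A to the LUMO of partner B at B3LYP-D3(BJ)/def2-SVP, 7.8 eV.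

That leaves the energies, and you need their convention. What follows is electronic energy at ωB97M-V/def2-TZVP on geometries from B3LYP-D3(BJ)/def2-SVP in the gas phase wherever nothing else is named, with each barrier counted from the separated molecules. What does it cost to bend each partner into its saddle-point shape? The electronic distortion energy of partner A at B3LYP-D3(BJ)/def2-SVP in the gas phase, 24.9 kcal/mol, is smaller than that of partner B, 33.7 kcal/mol. Against that stands an electronic interaction energy of -11.8 kcal/mol between the two distorted partners at the transition state at B3LYP-D3(BJ)/def2-SVP in the gas phase. The 24.9 kcal/mol of electronic energy to distort partner A, the 33.7 kcal/mol of electronic energy to distort partner B and the electronic interaction energy of -11.8 kcal/mol between them add up to the barrier of 46.8 kcal/mol in electronic energy above the separated molecules at B3LYP-D3(BJ)/def2-SVP in the gas phase.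

How high is the barrier at each level? Keeping the structures of the saddle point and of the minima on both sides as B3LYP-D3(BJ)/def2-SVP gave them, the barrier in electronic energy above the separated molecules in the gas phase is 46.8 kcal/mol at B3LYP-D3(BJ)/def2-SVP, 51.3 kcal/mol at M06-2X/def2-TZVP and 51.2 kcal/mol at ωB97M-V/def2-TZVP. The blind forecast of 47.0 kcal/mol for the barrier in electronic energy above the separated molecules at ωB97M-V/def2-TZVP//B3LYP-D3(BJ)/def2-SVP in the gas phase lies 4.2 kcal/mol under the calculated value.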